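Which bonds have to be made and broken in `C[N-:4][N+:3]#[C:7]C(F)(F)F.C1CC1[C:5]#[CH:2]>>C[n:4]1[n:3][c:7](C(F)(F)F)[cH:2][c:5]1C1CC1`?

The step drawn here, read from left to right, is a 1,3-dipolar cycloaddition of a nitrile imine to an alkyne.

Two new bonds are needed: C7-C2 and N4-C5. Among the labelled atoms, nothing has to break outright: N3 stays bonded to N4 and to C7, and C2 stays bonded to C5.

What does the nitrile imine bring to these bonds? It offers a chain of three reacting atoms, N4, N3 and C7. N4 bears a methyl group and a formal negative charge. N3 bears a formal positive charge and has no substituent; a single bond joins it to N4 and a triple bond joins it to C7. C7 bears the trifluoromethyl group.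

What does the alkyne bring? It offers two reacting atoms, C5 and C2, joined by a triple bond. C2 is the terminal carbon and bears a hydrogen. C5 bears the cyclopropyl group, a three-membered carbon ring that has no bond on the list of changes.

Which end meets which? The drawing joins the carbon with the trifluoromethyl group, C7, to the carbon with the hydrogen, C2. It joins the nitrogen with the methyl group, N4, to the carbon with the cyclopropyl group, C5. At the saddle point the reacting atoms form a ring of five atoms.

What becomes of the two triple bonds, and what is made? The product is a neutral five-membered ring with two adjacent nitrogens, closed by the two new bonds. Drawn with alternating single and double bonds, it has C7-N3 and C2-C5 as double bonds. N4 now bears the methyl group, C7 the trifluoromethyl group, C5 the cyclopropyl group and C2 its hydrogen.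

In this class two molecules meet at the saddle point; level, geometries and harmonic frequencies: B3LYP-D3(BJ)/def2-SVP; ideal gases, 298.15 K, 1 atm each; barriers count from the separated molecules. From electronic to Gibbs free energy a barrier adds three changes: zero-point energy, thermal enthalpy, and entropy times minus the temperature. In electronic energy 3.4 kcal/mol, in free energy 16.2 kcal/mol: this reaction's correction comes to +12.8 kcal/mol. The entropy term alone comes to +12.6 kcal/mol: at the saddle point two molecules move as one unit, and free motion has turned into vibration. Over 108 counted reactions of the class: a median of +12.3 kcal/mol, +11.3 kcal/mol to +13.9 kcal/mol for four in five; here it lies inside that range. Adding 12.3 kcal/mol to the electronic barrier of each of these reactions gave the one in free energy to within 1.6 kcal/mol in at least four cases in five: the margin to keep. This reaction's own sum, 15.7 kcal/mol, misses the computed 16.2 kcal/mol by 0.5 kcal/mol: inside the margin.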